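Let us start with what stands on the board. The reactant `C[C@H:2]1[O:8][C@H:3]2CC[C@H:1]21` is a bicycle: a four-membered ring that holds O8, C2, C1 and C3, joined along C3-C1 to a four-membered carbon ring. C2 bears a methyl group and is bonded to O8 on one side and to C1 on the other. C3 carries O8 and belongs to both rings, as does C1. Two methylene groups link C3 and C1 on the carbon side.

The products are `C[CH:2]=[O:8]` and `[CH:3]1=[CH:1]CC1`. To get there, C2-C1 breaks and O8-C3 breaks. What is left of the oxygen ring goes two ways: C2-O8 rises to a double bond and leaves with the methyl group as the aldehyde, and C3-C1 rises to a double bond inside the carbon ring, which stays whole. At the saddle point the reacting atoms form a ring of four atoms, C2, O8, C3 and C1.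

Now we need energies, and before any of them a convention: energies are given in electronic energy at B3LYP-D3(BJ)/def2-SVP in the gas phase, unless something else is named, and a barrier is counted from the minimum at the reactant end of the path. The saddle point and the minima on both sides were optimised at B3LYP-D3(BJ)/def2-SVP; every other level we write down is a single point on those structures.

How high is the climb to this saddle point? How does the answer depend on the level that we ask? We go through the names in turn. For the geometry's own level, the calculation finds a barrier in electronic energy above the minimum at the reactant end of the path at B3LYP-D3(BJ)/def2-SVP in the gas phase that comes to 62.0 kcal/mol, and the two ends of the path are separated by a 6.6 kcal/mol reaction energy in electronic energy between the minima at the two ends of the path at B3LYP-D3(BJ)/def2-SVP in the gas phase. Next we ask the level whose name lacks the dispersion term, and we get a barrier in electronic energy above the minimum at the reactant end of the path at B3LYP/def2-SVP//B3LYP-D3(BJ)/def2-SVP in the gas phase that comes to 62.0 kcal/mol. Set against the starting level, in electronic energy in the gas phase, the change from B3LYP-D3(BJ)/def2-SVP to B3LYP/def2-SVP//B3LYP-D3(BJ)/def2-SVP moves the barrier, counted from the minimum at the reactant end of the path, by 0.0 kcal/mol, which counts as about the same. Then we take the next name on the board, which yields a barrier in electronic energy above the minimum at the reactant end of the path at M06-2X/def2-TZVP//B3LYP-D3(BJ)/def2-SVP in the gas phase that comes to 65.1 kcal/mol. Here, in electronic energy in the gas phase, the change from B3LYP-D3(BJ)/def2-SVP to M06-2X/def2-TZVP//B3LYP-D3(BJ)/def2-SVP raises the barrier, counted from the minimum at the reactant end of the path, by 3.2 kcal/mol. The remaining level returns a barrier in electronic energy above the minimum at the reactant end of the path at ωB97M-V/def2-TZVP//B3LYP-D3(BJ)/def2-SVP in the gas phase that comes to 63.8 kcal/mol. For this one, in electronic energy in the gas phase, the change from B3LYP-D3(BJ)/def2-SVP to ωB97M-V/def2-TZVP//B3LYP-D3(BJ)/def2-SVP raises the barrier, counted from the minimum at the reactant end of the path, by 1.8 kcal/mol.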